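`COC/[CH:5]=[CH:3]/[O:1][CH2:7]/[CH:6]=[CH:8]/C`

Let us put the bonds on the board. C5-C8 forms, and O1-C7 breaks. Around these two, C3-O1 rises to a double bond and C7-C6 rises to a double bond, while C5-C3 drops to a single bond and C6-C8 drops to a single bond. The reactant is `COC/[CH:5]=[CH:3]/[O:1][CH2:7]/[CH:6]=[CH:8]/C`: O1 links the vinyl carbon C3 to the methylene carbon C7, C5 carries the methoxymethyl group, and C8 carries a methyl group. The product is `COC[C@H:5]([C@H:8](C)[CH:6]=[CH2:7])[CH:3]=[O:1]`, an aldehyde at C3 with a vinyl group made of C6 and C7, and with two new stereocentres at C5 and C8.

We follow the chain C5, C3, O1, C7, C6, C8. At the saddle point the reacting atoms form a ring of six atoms, and the optimised structure has it as a boat.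

Now we ask how high this saddle point stands, and how the number differs when we change the level on the same set of optimised structures. A convention for the board: what follows is electronic energy at B3LYP-D3(BJ)/def2-SVP in the gas phase wherever nothing else is named, with each barrier counted from the reactant at its lowest located minimum. At the geometry's own level we write a 30.8 kcal/mol barrier in electronic energy above the reactant at its lowest located minimum at B3LYP-D3(BJ)/def2-SVP in the gas phase. For the other side of the step we write a reaction energy in electronic energy between the separate, relaxed molecules of the two sides at B3LYP-D3(BJ)/def2-SVP in the gas phase that comes to -13.9 kcal/mol.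

We keep the name of the functional and go through the basis sets. What does the Pople-type basis give? The single points yield a 29.3 kcal/mol barrier in electronic energy above the reactant at its lowest located minimum at B3LYP-D3(BJ)/6-31G(d)//B3LYP-D3(BJ)/def2-SVP in the gas phase. As for the shift, set against B3LYP-D3(BJ)/def2-SVP, B3LYP-D3(BJ)/6-31G(d)//B3LYP-D3(BJ)/def2-SVP lowers the barrier, counted from the reactant at its lowest located minimum, by 1.5 kcal/mol, both in electronic energy in the gas phase.

Next comes the triple-zeta basis, where we find a 29.0 kcal/mol barrier in electronic energy above the reactant at its lowest located minimum at B3LYP-D3(BJ)/def2-TZVP//B3LYP-D3(BJ)/def2-SVP in the gas phase. Here, set against B3LYP-D3(BJ)/def2-SVP, B3LYP-D3(BJ)/def2-TZVP//B3LYP-D3(BJ)/def2-SVP lowers the barrier, counted from the reactant at its lowest located minimum, by 1.8 kcal/mol, both in electronic energy in the gas phase.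

Now we hold that basis and take the next name. The calculation returns a 33.4 kcal/mol barrier in electronic energy above the reactant at its lowest located minimum at PBE0-D3(BJ)/def2-TZVP//B3LYP-D3(BJ)/def2-SVP in the gas phase. In this case, set against B3LYP-D3(BJ)/def2-SVP, PBE0-D3(BJ)/def2-TZVP//B3LYP-D3(BJ)/def2-SVP raises the barrier, counted from the reactant at its lowest located minimum, by 2.5 kcal/mol, both in electronic energy in the gas phase.

One name is left, and it brings a 37.4 kcal/mol barrier in electronic energy above the reactant at its lowest located minimum at ωB97M-V/def2-TZVP//B3LYP-D3(BJ)/def2-SVP in the gas phase. For this level, set against B3LYP-D3(BJ)/def2-SVP, ωB97M-V/def2-TZVP//B3LYP-D3(BJ)/def2-SVP raises the barrier, counted from the reactant at its lowest located minimum, by 6.6 kcal/mol, both in electronic energy in the gas phase.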